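Which bonds change in the reaction `CN(C)[C@@H]1C[C@@:4]2(C)[N:8]=[N:9][C@@H:5]1[N:7]=[N:1]2>>CN(C)[C@@H]1C[C:4](C)=[N:8][N:9]=[CH:5]1.[N:7]#[N:1]`, and how high is its barrier in the calculation? The reacting carbons are the two bridgeheads of the reactant. C4 carries a methyl group and has a methylene neighbour; C5 carries one hydrogen, and its carbon neighbour bears the dimethylamino group. As drawn, from left to right, this step is a retro-Diels-Alder loss of dinitrogen from the bicyclic adduct of an azine and an alkene. Three bridges of two atoms each join C4 to C5: the methylene carbon with the amine-bearing carbon, the doubly bonded nitrogen pair N8 and N9, and the doubly bonded nitrogen pair N1 and N7. Two bonds break, C4-N1 and N7-C5, and the pair N1 and N7 leaves as dinitrogen, in which N1-N7 rises to a triple bond. The organic product is a six-membered ring that holds the other two nitrogens. In it, C4-N8 rises to a double bond, C5-N9 rises to a double bond, and N9-N8 drops to a single bond. C4 and C5 are now each bonded to three neighbours. Gas phase, electronic energies, barriers from the reactant at its lowest located minimum; the geometries come from B3LYP-D3(BJ)/def2-SVP. Between M06-2X/def2-TZVP and ωB97M-V/def2-TZVP this step's barrier moves by +1.4 kcal/mol: from 10.6 kcal/mol to 12.0 kcal/mol. For that change the class's median is +1.3 kcal/mol over 376 steps computed alike; eight of ten lie between +1.2 kcal/mol and +1.5 kcal/mol; this step lies inside that span. The barrier at M06-2X/def2-TZVP with the class's median added came within 0.2 kcal/mol of the barrier at ωB97M-V/def2-TZVP in eight of ten or more of these steps: allow for as much on a next step of the class. This step's own barriers, 10.6 kcal/mol at M06-2X/def2-TZVP and 12.0 kcal/mol at ωB97M-V/def2-TZVP, differ by 1.4 kcal/mol; the class's median added gives a sum of 11.9 kcal/mol, 0.1 kcal/mol away: within the allowance. This step belongs to the 376 steps counted.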